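`c1cc([C+]([CH:8]=[CH2:2])[CH:3]=[CH2:9])co1>>c1cc(C2=[CH:3][CH2:9][CH2:2][CH+:8]2)co1`

`COc1cccc([C+]([CH:8]=[CH2:2])[CH:3]=[CH2:9])c1>>COc1cccc(C2=[CH:3][CH2:9][CH2:2][CH+:8]2)c1`

Each of the two reactions drawn here, read from left to right, is a 4 pi electrocyclic ring closure of a pentadienyl cation.

The single change between the two structures is the ring on the central carbon. The 3-furyl member carries a furan ring, joined through a ring carbon two bonds from the ring oxygen; the 3-methoxyphenyl member carries a benzene ring with a methoxy group two bonds from the point of attachment. Everything else is drawn alike. Each molecule is a cation with a chain of five carbons, C2, C8, the central carbon, C3 and C9, and the positive charge is drawn on the central carbon. Two vinyl arms flank that carbon: C8 and C2 make up one, C3 and C9 the other. In both members C2-C9 forms, and this one new bond joins the two chain ends into a ring. C2-C8 drops to a single bond, and C3-C9 drops to a single bond. No bond breaks. The changed ring stands on the central carbon, which lies two bonds from C2 and two bonds from C9. The products are cations with a five-membered carbon ring: the central carbon, C3, C9, C2 and C8. Each is drawn with a double bond from C3 to the central carbon and the positive charge on C8.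

The kind of energy and the level stay the same throughout: electronic energy, at B3LYP-D3(BJ)/def2-SVP; the zero of both barriers is the reactant at its lowest located minimum; no lower barrier is named where the two lie within 1.0 kcal/mol; both media use one set of geometries, optimised in the gas phase. The 3-furyl member comes to a barrier of 16.1 kcal/mol in the gas phase, the 3-methoxyphenyl member to one of 14.0 kcal/mol: the 3-methoxyphenyl member has the lower barrier, by 2.1 kcal/mol. The barriers in a conductor-like polarizable continuum model of acetonitrile are 12.5 kcal/mol for the 3-furyl member and 9.5 kcal/mol for the 3-methoxyphenyl member; the 3-methoxyphenyl member's is the lower by 3.0 kcal/mol. From the gas phase to the conductor-like model of acetonitrile the 3-furyl member's barrier moves by -3.6 kcal/mol and the 3-methoxyphenyl member's by -4.5 kcal/mol; the gap between the two, counted as the 3-methoxyphenyl member's barrier less the 3-furyl member's, changes from -2.1 kcal/mol to -3.0 kcal/mol, by 0.9 kcal/mol. For the 48 pairs counted in this class, which 35 reactions make up, a single barrier moves by a median of 2.8 kcal/mol, the gap of a pair by a median of 1.4 kcal/mol, signs left aside; eight of ten gaps stay within 2.2 kcal/mol; where the gap is called in the gas phase, in 43 pairs, the order holds in the conductor-like model of acetonitrile in 38, turns in none and is too close to call in 5; the class's count takes in this pair too. When a further pair of the class is taken up, the gap in the conductor-like model of acetonitrile is estimated as the gap in the gas phase, plus or minus 2.2 kcal/mol in eight cases of ten; a single barrier is another matter: its median move, 2.8 kcal/mol, is at least twice the gap's, 1.4 kcal/mol; how true the continuum model is lies outside these numbers. Worked on this pair: a move of 0.9 kcal/mol, within the allowance of 2.2 kcal/mol; the 3-methoxyphenyl member has the lower barrier in the gas phase and in the conductor-like model of acetonitrile alike: the order holds.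

How often such an estimate holds was counted on some computed cases of the class; for further cases it may hold less often.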